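Question: for the addition of `[O-:2][N+:6]#[C:4]C(F)(F)F` to `O=C/[CH:5]=[CH:9]/C(F)(F)F`, how high is the barrier, how long are the two new bonds at the transition state, and where on the path does that transition state lie?

The forecaster could see the drawn structures, the list of bonds that change, the level of theory and the medium. It could see no energy, no length and no bond order from the calculation. What the drawings show is this: partner A is `[O-:2][N+:6]#[C:4]C(F)(F)F`, which bears O2, C4 and N6, and partner B is `O=C/[CH:5]=[CH:9]/C(F)(F)F`, which bears C5 and C9. In the product `O=C[C@@H:5]1[C:4](C(F)(F)F)=[N:6][O:2][C@H:9]1C(F)(F)F` the atoms O2, N6, C4, C5 and C9 make up a ring of five. To get there, C4-C5 forms and O2-C9 forms. The triple bond C4-N6 drops to a double bond, and the double bond C5-C9 drops to a single bond. Each partner carries a trifluoromethyl group, and partner B has an aldehyde group on C5 as well.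

On the barrier, the forecaster reasoned that the trifluoromethyl group draws electron density away from C4. It reasoned that the aldehyde and the other trifluoromethyl group do the same to the alkene. With no strong donor on either side, the forecaster expected only a middling orbital match, and it expected a barrier on the upper side for a cycloaddition of this kind.

On the lengths, the forecaster thought that the two new bonds would not advance evenly. It pictured C9 as the electrophilic carbon of the enal, which the oxygen end of the dipole would approach. It pictured C4 as the electrophilic end of the dipole, which would go to C5. The forecaster concluded that the carbon-carbon bond should be the shorter of the two at the transition state and that the oxygen-carbon bond should still be the longer.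

On the position, the forecaster argued that both distances would remain above their final values. It therefore expected an early transition state, and it expected the ring closure to release much energy.

Now the calculation, beginning with the geometry. The reacting atoms form a ring of five atoms at the saddle point, with the aldehyde's carbonyl group s-cis to the C5-C9 double bond, and the path has a single stage. The optimised saddle point has C4-C5 at 2.23 Å at the transition state. On this carbon-carbon distance, the forecast of 2.20 Å for C4-C5 came out 0.03 Å too short, which counts as a hit. The other new bond appears there as O2-C9 at 2.27 Å. The forecast of 2.45 Å for O2-C9 came out 0.18 Å too long. For reference, the closed ring has C4-C5 at 1.51 Å at the product end of the path and O2-C9 at 1.44 Å.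

How far have the bonds come? A word on definitions is needed here: charges are IAO charges and bond orders are Wiberg bond orders in the IAO basis, at B3LYP-D3(BJ)/def2-SVP. By that count, the bond order of C4-C5 at the transition state, 0.27, and that of O2-C9, 0.24, are about the same. Expressed as progress, the two forming bonds have made 27% of their change in bond order on average at the transition state. As to the place of the saddle point on the path, the blind forecast that the transition state would be early holds: this is an early transition state.

The energies come next, and their convention is as follows: unless something else is named, an energy here is an electronic energy at M06-2X/def2-TZVP on geometries from B3LYP-D3(BJ)/def2-SVP in the gas phase, and a barrier is counted from the complex of the two partners. From end to end, the calculation yields a reaction energy in electronic energy between the minima at the two ends of the path at M06-2X/def2-TZVP//B3LYP-D3(BJ)/def2-SVP in the gas phase that comes to -49.0 kcal/mol. Splitting the climb from the separated molecules into its parts, the 16.8 kcal/mol of electronic energy to distort partner A, the 5.7 kcal/mol of electronic energy to distort partner B and the electronic interaction energy of -15.7 kcal/mol between them add up to the barrier of 6.8 kcal/mol in electronic energy above the separated molecules at B3LYP-D3(BJ)/def2-SVP in the gas phase. The answer to the question of height is a barrier of 15.0 kcal/mol in electronic energy above the complex of the two partners at M06-2X/def2-TZVP//B3LYP-D3(BJ)/def2-SVP in the gas phase. Against that figure, the blind forecast of 12.0 kcal/mol for the barrier in electronic energy above the complex of the two partners at M06-2X/def2-TZVP//B3LYP-D3(BJ)/def2-SVP in the gas phase came out 3.0 kcal/mol too low.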